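On seeing the structures, the forecaster reasoned from the azo bridge of the bicyclic cage. The step as drawn is `O=C[C@H]1C[C@H:6]2[N:3]=[N:9][C@@H:2]1[CH:1]=[N:7]2>>O=C[C@H]1C[CH:6]=[N:7][CH:1]=[CH:2]1.[N:9]#[N:3]`. The step drawn here, read from left to right, is a retro-Diels-Alder loss of dinitrogen from the bicyclic adduct of an azine and an alkene. The cage has three bridges between C2 and C6: the azo bridge of N9 and N3, the bridge of C1 and N7, and a two-carbon bridge made of a methylene carbon and the ring carbon that bears the aldehyde group. C2-N9 and N3-C6 break, so the azo bridge leaves as dinitrogen, and N9-N3 rises to a triple bond. In the same step C2-C1 rises to a double bond, C6-N7 rises to a double bond, and N7-C1 drops to a single bond. The ring left behind has six members and keeps the aldehyde group.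

The forecaster reasoned that the cage should release energy on opening to that ring. The forecaster argued that the strong bond of free dinitrogen and the conjugation of the product should push the step forward as well. The forecaster expected a strongly exergonic step, and it reasoned that the transition state should therefore be early. C6 carries N7 and C2 carries C1. The forecaster expected the two ends to differ on that account. The forecaster reasoned that C2-N9 should stretch further than N3-C6 since its cleavage would complete the carbon-carbon double bond. For the barrier, the forecaster assumed a bicyclic reference case and expected conjugation in the emerging azadiene to lower it somewhat.

The calculation starts from a reactant with C2-N9 measuring 1.51 Å at the reactant end of the path and N3-C6 measuring 1.51 Å. The saddle point is the next thing to examine. It has a single imaginary frequency of 510i cm-1, and the path runs in one stage. The optimised structure there shows C2-N9 measuring 1.87 Å at the transition state; the forecast of 2.10 Å for C2-N9 was 0.23 Å too long. On the other side of the cage stands N3-C6 measuring 1.77 Å; the forecast of 2.00 Å for N3-C6 was 0.23 Å too long.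

Lengths alone give only part of the account of this structure, and the electronic description comes next: by bond order is meant the Wiberg bond order in the IAO basis, by charge the IAO charge, at B3LYP-D3(BJ)/def2-SVP. C2-N9 makes up 55% of the stretching of the two breaking bonds in the imaginary mode, and N3-C6 makes up 45% of the stretching of the two breaking bonds in the imaginary mode. The two bonds that tie the bridge to the ring appear as a C2-N9 bond order of 0.55 at the transition state and an N3-C6 bond order of 0.61. Within the leaving bridge the computed structure has an N9-N3 bond order of 2.33. The ring carries a C2-C1 bond order of 1.26, a C6-N7 bond order of 1.26 and an N7-C1 bond order of 1.58. The atoms of the bridge can be followed along the path as well: N9 carries -0.11 e on N9 at the reactant end of the path and then -0.07 e on N9 at the transition state. Its neighbour N3 carries -0.10 e on N3 at the reactant end of the path and then -0.05 e on N3 at the transition state. The two breaking bonds can also be set side by side through a synchronicity of 0.92 at the transition state. C2-N9 has made 41% of its change in bond order at the transition state, and N3-C6 has made 35% of its change in bond order. On average the two breaking bonds stand at 38% of their change in bond order. The blind forecast that the transition state would be early holds: the saddle point is early.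

The energies come last, and what follows is free energy (low modes after Grimme, 1 M) at ωB97M-V/def2-TZVP on geometries from B3LYP-D3(BJ)/def2-SVP in the gas phase wherever nothing else is named, with each barrier counted from the minimum at the reactant end of the path. The overall change for the step is a -43.5 kcal/mol reaction energy in free energy (low modes after Grimme, 1 M) between the minima at the two ends of the path at ωB97M-V/def2-TZVP//B3LYP-D3(BJ)/def2-SVP in the gas phase. For the climb to the saddle point, the calculation has an 8.7 kcal/mol barrier in free energy (low modes after Grimme, 1 M) above the minimum at the reactant end of the path at ωB97M-V/def2-TZVP//B3LYP-D3(BJ)/def2-SVP in the gas phase. The blind forecast of 22.0 kcal/mol for the barrier in free energy (low modes after Grimme, 1 M) above the minimum at the reactant end of the path at ωB97M-V/def2-TZVP//B3LYP-D3(BJ)/def2-SVP in the gas phase was 13.3 kcal/mol too high.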